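Start with what surrounds the reacting atoms in `COC[C@@]1(C)C[C@@H:6]2[N:3]=[N:4][C@@:5]1(C)[N:7]=[N:2]2>>COC[C@@]1(C)C[CH:6]=[N:3][N:4]=[C:5]1C.[N:2]#[N:7]`. The step drawn here, read from left to right, is a retro-Diels-Alder loss of dinitrogen from the bicyclic adduct of an azine and an alkene. C5 is a bridgehead carbon bearing a methyl group, and it is bonded to a quaternary carbon that bears a second methyl and a methoxymethyl group. C6, the other bridgehead, bears a hydrogen and is bonded to a methylene, which links it to that same quaternary carbon. Three bridges of two atoms each join C5 and C6: the methylene with the quaternary carbon, N3 and N4 with a double bond between them, and N2 and N7, doubly bonded as well. Now the changes: C5-N7 breaks and N2-C6 breaks, and N7-N2 rises to a triple bond in the departing dinitrogen. What remains is a single six-membered ring through C5, N4, N3, C6, the methylene and the quaternary carbon, where C5-N4 and C6-N3 rise to double bonds and N3-N4 drops to a single bond. On geometries from B3LYP-D3(BJ)/def2-SVP throughout: electronic energies in the gas phase, with barriers from the reactant at its lowest located minimum. From M06-2X/def2-TZVP to ωB97M-V/def2-TZVP this step's barrier goes from 11.5 kcal/mol to 12.8 kcal/mol: by +1.3 kcal/mol. For that change the class's median is +1.3 kcal/mol over 376 steps computed alike; eight of ten lie between +1.2 kcal/mol and +1.5 kcal/mol; this step lies inside that span. Take the barrier at M06-2X/def2-TZVP of a next step computed alike and add the median of its class; the barrier at ωB97M-V/def2-TZVP should lie within 0.2 kcal/mol of that: the sum lay that near in eight of ten or more of the steps counted. Taken as it is, this step's barrier at M06-2X/def2-TZVP misses the one at ωB97M-V/def2-TZVP by 1.3 kcal/mol; the class's median added gives a sum of 12.8 kcal/mol, 0.0 kcal/mol away: within the allowance. This step is one of the 376 steps counted.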